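`C/[CH:5]=[CH:1]\[CH:8]=[CH2:2].N#Cc1cccc([CH:7]=[O:9])c1`

How high is the barrier of the step below, and what does "the barrier" mean for it? The diene carries a methyl group on C5 and a methylene end at C2. The aldehyde carbon C7 bears an aryl ring with a cyano group in the meta position, and O9 is the carbonyl oxygen. As drawn, the reaction is `C/[CH:5]=[CH:1]\[CH:8]=[CH2:2].N#Cc1cccc([CH:7]=[O:9])c1>>C[C@H:5]1[CH:1]=[CH:8][CH2:2][O:9][C@H:7]1c1cccc(C#N)c1`. As drawn, from left to right, this step is a hetero-Diels-Alder reaction of a diene with a heterodienophile. C5-C7 and C2-O9 form as new bonds, C7-O9 drops to a single bond, C1-C8 rises to a double bond, and C5-C1 and C8-C2 drop to single bonds.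

From the structures one would expect the cyano group to lower the acceptor orbital of the carbonyl and help it engage the diene. The forecaster reasoned that the methyl group on C5 would raise the donor level of the diene. The forecaster argued that this methyl group would point inward in the reactive form of the diene and push the barrier upward. The forecaster concluded that this carbonyl partner would still demand real activation. The forecaster reasoned that a carbon-carbon and a carbon-oxygen sigma bond would replace two pi bonds. The forecaster expected the loss of the carbonyl pi bond to limit the gain and the new ring to make the step exothermic.

The level is ωB97M-V/def2-TZVP//B3LYP-D3(BJ)/def2-SVP in the gas phase, the energies are given in electronic energy and a barrier is counted from the separated molecules, unless something else is named. The transition state computed for this step is the exo one. Bare electronic energy is the starting kind, and the calculation gives a barrier of 30.4 kcal/mol at ωB97M-V/def2-TZVP//B3LYP-D3(BJ)/def2-SVP in the gas phase, in electronic energy, above the separated molecules. The blind forecast of 26.0 kcal/mol for the barrier in electronic energy above the separated molecules at ωB97M-V/def2-TZVP//B3LYP-D3(BJ)/def2-SVP in the gas phase proved 4.4 kcal/mol too low.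

Zero-point energy is the first correction, and the saddle point then shows a barrier of 32.5 kcal/mol at ωB97M-V/def2-TZVP//B3LYP-D3(BJ)/def2-SVP in the gas phase, in electronic energy with zero-point energy, above the separated molecules. Enthalpy comes next, with a barrier of 31.5 kcal/mol at ωB97M-V/def2-TZVP//B3LYP-D3(BJ)/def2-SVP in the gas phase, in enthalpy, above the separated molecules. Free energy brings a barrier of 46.2 kcal/mol at ωB97M-V/def2-TZVP//B3LYP-D3(BJ)/def2-SVP in the gas phase, in free energy (harmonic, 1 atm), above the separated molecules. The treatment of low modes after Grimme places the entropy of each vibration between that of a harmonic oscillator and that of a free rotor, the closer to the rotor the softer the vibration, while zero-point energy and enthalpy stay harmonic. This treatment yields a barrier of 47.0 kcal/mol at ωB97M-V/def2-TZVP//B3LYP-D3(BJ)/def2-SVP in the gas phase, in free energy (low modes after Grimme, 1 atm), above the separated molecules. The last choice is the standard state, which brings a barrier of 44.3 kcal/mol at ωB97M-V/def2-TZVP//B3LYP-D3(BJ)/def2-SVP in the gas phase, in free energy (harmonic, 1 M), above the separated molecules and a barrier of 45.1 kcal/mol at ωB97M-V/def2-TZVP//B3LYP-D3(BJ)/def2-SVP in the gas phase, in free energy (low modes after Grimme, 1 M), above the separated molecules.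

The starting point of the count is the remaining choice, and the calculation then has a barrier of 33.4 kcal/mol at ωB97M-V/def2-TZVP//B3LYP-D3(BJ)/def2-SVP in the gas phase, in electronic energy, above the complex of the two partners. The free-energy values there are a barrier of 37.8 kcal/mol at ωB97M-V/def2-TZVP//B3LYP-D3(BJ)/def2-SVP in the gas phase, in free energy (harmonic, 1 M), above the complex of the two partners and a barrier of 36.6 kcal/mol at ωB97M-V/def2-TZVP//B3LYP-D3(BJ)/def2-SVP in the gas phase, in free energy (low modes after Grimme, 1 M), above the complex of the two partners. How far apart do the two zeros lie at the level of the geometries? Counted from the complex of the two partners the barrier in electronic energy at B3LYP-D3(BJ)/def2-SVP in the gas phase is 4.3 kcal/mol higher than counted from the separated molecules. The depth of the complex is no sharp number here: in a double-zeta basis close partners borrow each other's basis functions, and that lowers both the complex and the transition state by a few kcal/mol against the separated molecules.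

Where does the step lead? The path ends with a -18.9 kcal/mol reaction energy at B3LYP-D3(BJ)/def2-SVP in the gas phase, in electronic energy, between the minima at the two ends of the path. The calculation also reports a -22.7 kcal/mol reaction energy at ωB97M-V/def2-TZVP//B3LYP-D3(BJ)/def2-SVP in the gas phase, in electronic energy, between the minima at the two ends of the path. The step closes on a -25.7 kcal/mol reaction energy at ωB97M-V/def2-TZVP//B3LYP-D3(BJ)/def2-SVP in the gas phase, in electronic energy, between the separate, relaxed molecules of the two sides. The blind forecast of -16.0 kcal/mol for the reaction energy in electronic energy between the separate, relaxed molecules of the two sides at ωB97M-V/def2-TZVP//B3LYP-D3(BJ)/def2-SVP in the gas phase proved 9.7 kcal/mol too high.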